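Let us begin with the bonds of `c12c(CN(C2)C(=O)c2cc(CC)c([c:9]c2OC[CH:7]=[CH2:2])O)cccc1>>c1ccc2CN(Cc2c1)C(=O)c1c2[c:9]([C@H:7]([CH2:2])CO2)c(O)c(c1)CC`. C7-C9 forms, nothing is drawn as breaking, and C2-C7 drops to a single bond. As drawn, the step is an attack of an aryl radical on an allyl group that closes a five-membered ring.

Now we read the surroundings of the reacting atoms off the drawing. C9 is the radical centre on the benzene ring, and it stands between the ring carbon with the hydroxyl group and the ring carbon with the ether oxygen. The next ring carbon beyond the ether oxygen holds the amide carbonyl, and the ethyl group sits beside the hydroxyl group. C7 is the inner carbon of the alkene, joined through a methylene group to that oxygen, and C2 is the terminal alkene carbon. In the product, C2 is a methylene radical on C7, and C7 is a stereocentre.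

We have two questions for the transition state. How close are C7 and C9 there? And how much has C2-C7 stretched?

The computed structure has C7-C9 of length 2.31 Å at the saddle point, beside C7-C9 measuring 1.51 Å at the end of the path. For the alkene bond, the calculation shows a C2-C7 separation of 1.32 Å at the reactant end of the path, then C2-C7 at 1.35 Å at the transition state, and C2-C7 at 1.49 Å at the product end.

How large is the barrier, and where does the product lie against the reactant? Here the zero is the minimum on the reactant side, in gas-phase free energy (low modes treated after Grimme, 1 atm and 298 K). OrbMol v2 (a neural network potential) provided both geometries and energies. The closure at C7-C9 has a 3.6 kcal/mol barrier. For the step as a whole, we have a reaction energy of -34.2 kcal/mol from one end of the path to the other. The barrier comes from a single initial conformer. The potential was trained to match ωB97M-V with def2-TZVPD.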